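What could the forecaster see, and what not? It had the drawn structures, the list of bonds that change, and the question. It had no energy, no length and no geometry from any calculation.

The structures themselves are quickly read. The reactant is `N[C:5](=O)/[C:4]([OH:7])=[CH:1]/O`. The amide carbon C5 is attached to C4, which bears the hydroxyl oxygen O7 and is double-bonded to C1. In the product, `[H]/[O+:7]=[C-:4]\[CH:1](O)[C:5](N)=O`, C5 stands on C1. C5-C4 breaks and C5-C1 forms. C4 is drawn with a negative formal charge and O7 with a positive one. No hydrogen changes its place. C5, C4 and C1 are the three reacting carbons, so the transition state has a ring of three atoms.

How high should the barrier be? The forecaster reasoned that the whole cost would be that of turning a conjugated enediol amide into a carbene. It thought the product would be helped by the lone pair of O7 but would still lie high above the reactant. The forecaster assumed that the way back would be an easy migration into the empty orbital at C4. The barrier was expected to be the energy of reaction with that small reverse barrier on top.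

Where should the transition state lie? The forecaster argued that a step costing so much energy should have a transition state like its product, so it guessed a late one. The migrating C5 was expected to bridge the two carbons while standing closer to C1 than to C4. The forecaster pictured C5-C1 as a bond already taking hold, and it pictured C5-C4 as clearly stretched.

What has to be known first is the geometry of the saddle point. The calculation gives lengths of 1.81 Å for C5-C1 and 1.94 Å for C5-C4 at the transition state. For reference, the calculation puts C5-C4 at 1.49 Å at the reactant end of the path and C5-C1 at 1.54 Å at the product end of the path. Is this one motion or several? According to the calculation, the path has a single stage, and the saddle point has a single imaginary frequency of 485i cm-1.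

How much of each bond is there at that point? Lengths alone do not say, and a convention is needed: bond orders are Wiberg bond orders in the IAO basis and charges are IAO charges, at B3LYP-D3(BJ)/def2-SVP. The calculation finds a bond order of 0.52 for C5-C1 at the transition state and a bond order of 0.39 for C5-C4. Set against the full change, the two forming and breaking bonds have made 60% of their change in bond order on average. The other two bonds of the reacting part also have to be asked about, and here the calculation gives a bond order of 1.23 for C4-O7 and a bond order of 1.28 for C4-C1. Does charge collect on C4 on the way? The calculation has C4 with a charge of 0.09 e at the reactant end of the path and C4 with a charge of -0.04 e at the transition state.

Now the energies, and with them another convention: energies are given in electronic energy at ωB97M-V/def2-TZVP//B3LYP-D3(BJ)/def2-SVP in the gas phase, unless something else is named, and a barrier is counted from the minimum at the reactant end of the path. The calculation gives a reaction energy of 47.8 kcal/mol in electronic energy between the minima at the two ends of the path at ωB97M-V/def2-TZVP//B3LYP-D3(BJ)/def2-SVP in the gas phase. For the climb to the saddle point it gives a 66.6 kcal/mol barrier in electronic energy above the minimum at the reactant end of the path at ωB97M-V/def2-TZVP//B3LYP-D3(BJ)/def2-SVP in the gas phase.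

That leaves the guesses, one at a time. On the height, the blind forecast of 52.0 kcal/mol for the barrier in electronic energy above the minimum at the reactant end of the path at ωB97M-V/def2-TZVP//B3LYP-D3(BJ)/def2-SVP in the gas phase came out 14.6 kcal/mol too low. On the new bond, the blind forecast of 1.78 Å for C5-C1 at the transition state came out 0.03 Å too short, which counts as a hit. On the old bond, the forecast of 2.05 Å for C5-C4 came out 0.11 Å too long, which counts as a hit. On the place along the path, the blind forecast that the transition state would be late does not hold: the transition state is central.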